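As drawn, the diazo compound `C=C[C:4](=[N+:5]=[N-:9])C(=O)OC` carries two groups on its carbon end C4: a vinyl group and an ester group. C4 is double-bonded to N5, which bears a formal positive charge, and the terminal nitrogen N9 bears a formal negative one. The alkyne `[CH:3]#[C:1]C(F)(F)F` has a trifluoromethyl group on C1 and a hydrogen on C3. C4 and N9 are the two ends of the diazo unit that can take up the alkyne carbons, so a five-membered ring closes.

The alkyne can meet the diazo unit in two orientations. In the path named substituted carbon at carbon, C4-C1 and N9-C3 form, and C1 with its trifluoromethyl group ends up beside C4 in the ring of `C=C[C@@:4]1(C(=O)OC)[N:5]=[N:9][CH:3]=[C:1]1C(F)(F)F`. In the path named substituted carbon at nitrogen, C4-C3 and N9-C1 form, and C1 ends up beside N9 in the ring of `C=C[C@:4]1(C(=O)OC)[CH:3]=[C:1](C(F)(F)F)[N:9]=[N:5]1`. In both paths two bonds form, C4-N5 drops to a single bond, and the triple bond of the alkyne becomes the carbon-carbon double bond of the ring.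

The forecaster reasoned that C4 should act as the nucleophilic end of the diazo unit and N9 as its electrophilic end. It thought that the trifluoromethyl group would pull electron density from the triple bond and place the larger coefficient of the empty frontier orbital on C3. The forecaster judged that the matched pairing would be C4 onto C3 and N9 onto C1. It argued that in the substituted carbon at carbon path C4 with its two groups would have to approach the carbon carrying the trifluoromethyl group. The forecaster expected that the substituted carbon at nitrogen path would have the lower barrier, and it judged that the two influences would add up to a definite gap.

Energies are given in electronic energy at ωB97M-V/def2-TZVP//B3LYP-D3(BJ)/def2-SVP in the gas phase, unless something else is named, and a barrier is counted from the separated molecules. On the order of the two barriers, the blind forecast that the substituted carbon at nitrogen path would have the lower barrier holds: the barrier in electronic energy above the separated molecules at ωB97M-V/def2-TZVP//B3LYP-D3(BJ)/def2-SVP in the gas phase on the substituted carbon at carbon path, 16.8 kcal/mol, is higher than that on the substituted carbon at nitrogen path, 15.7 kcal/mol. The blind forecast of 3.0 kcal/mol for the gap by which the substituted carbon at nitrogen path would lie below the other, both barriers taken in electronic energy above the separated molecules at ωB97M-V/def2-TZVP//B3LYP-D3(BJ)/def2-SVP in the gas phase, came out 1.9 kcal/mol too large, which counts as a hit.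

Side by side, the barrier in electronic energy above the separated molecules at ωB97M-V/def2-TZVP//B3LYP-D3(BJ)/def2-SVP in the gas phase of the substituted carbon at carbon path lies 1.1 kcal/mol above that of the substituted carbon at nitrogen path, and the substituted carbon at nitrogen path is favoured over the substituted carbon at carbon path, of the paths computed. The levels tried divide on this verdict, and the level behind it here is ωB97M-V/def2-TZVP. For comparison, the barrier in electronic energy above the separated molecules at B3LYP-D3(BJ)/def2-SVP in the gas phase on the substituted carbon at nitrogen path, 12.4 kcal/mol, and that on the substituted carbon at carbon path, 11.7 kcal/mol, are about the same.

What do the two transition states look like? Each has its reacting atoms in a ring of five atoms, with the ester carbonyl group s-trans to the reacting C4-N5 double bond. By bond order is meant the Wiberg bond order in the IAO basis, at B3LYP-D3(BJ)/def2-SVP. Taking the forming bonds of the path with C1 beside C4, C4-C1 has made 28% of its change in bond order at the transition state of the substituted carbon at carbon path, and N9-C3 has made 30% of its change in bond order. At the transition state of the substituted carbon at carbon path, N9-C3 and C4-C1 are about equally far along. On the other path the forming bonds are C4-C3 and N9-C1. There, C4-C3 has made 31% of its change in bond order at the transition state of the substituted carbon at nitrogen path, and N9-C1 has made 27% of its change in bond order. The transition state is early in both paths, and the two paths are about the same in the mean share of their change in bond order that the two forming bonds have made and the synchronicity, all at the transition state.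

Beyond the saddle points lie the two ring products. For the overall step, the reaction energy in electronic energy between the separate, relaxed molecules of the two sides at ωB97M-V/def2-TZVP//B3LYP-D3(BJ)/def2-SVP in the gas phase on the substituted carbon at nitrogen path, -46.3 kcal/mol, and that on the substituted carbon at carbon path, -46.5 kcal/mol, are about the same.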